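`C[SiH:2](C)[O:4]/[CH:1]=[CH:7]\[CH:5]=[N:9]\c1ccc(Cl)cc1`

Let us start with what stands on the board. On the left a dimethylsilyl group sits on O4, and O4 sits on C1. C1 opens a three-carbon chain, C1, C7, C5, drawn with a double bond from C1 to C7 and another from C5 to N9. N9 carries a para-chlorophenyl ring. Here is the whole reaction: `C[SiH:2](C)[O:4]/[CH:1]=[CH:7]\[CH:5]=[N:9]\c1ccc(Cl)cc1>>C[SiH:2](C)[N:9](c1ccc(Cl)cc1)/[CH:5]=[CH:7]\[CH:1]=[O:4]`. Reading across, we see N9-Si2 form and O4-Si2 break. C5-C7 and C1-O4 each rise to a double bond, and N9-C5 and C7-C1 each drop to a single bond. As drawn, from left to right, this step is a 1,5-shift of a silyl group from oxygen to nitrogen.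

From the structures alone one would expect silicon to bridge O4 and N9 in a single concerted move. The forecaster reasoned that silicon tolerates such a hypervalent arrangement well. It thought that the chain should pay a cost to reach the cyclic array with the nitrogen lone pair turned toward silicon. The forecaster judged the barrier by setting that bridging against that cost.

For the energy of the step, the forecaster argued that two effects should nearly cancel. Trading a silicon-oxygen bond for a weaker silicon-nitrogen bond would push the step uphill. Trading a carbon-nitrogen double bond for a stronger carbon-oxygen double bond would push it back. The forecaster concluded that the step should end slightly uphill.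

Now we need numbers. The level is ωB97M-V/def2-TZVP//B3LYP-D3(BJ)/def2-SVP in the gas phase and the energies are given in electronic energy, unless something else is named; a barrier is counted from the reactant at its lowest located minimum. For the climb, the calculation finds a barrier of 6.7 kcal/mol in electronic energy above the reactant at its lowest located minimum at ωB97M-V/def2-TZVP//B3LYP-D3(BJ)/def2-SVP in the gas phase. The blind forecast of 28.0 kcal/mol for the barrier in electronic energy above the reactant at its lowest located minimum at ωB97M-V/def2-TZVP//B3LYP-D3(BJ)/def2-SVP in the gas phase was 21.3 kcal/mol too high.

We can also ask where the count begins. A second starting point gives a barrier of 6.7 kcal/mol in electronic energy above the minimum at the reactant end of the path at ωB97M-V/def2-TZVP//B3LYP-D3(BJ)/def2-SVP in the gas phase.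

Next we keep the geometries and change the level of theory. With the saddle point and the minima on both sides kept as optimised at B3LYP-D3(BJ)/def2-SVP, the barrier in electronic energy above the reactant at its lowest located minimum in the gas phase comes to 7.4 kcal/mol at B3LYP-D3(BJ)/def2-SVP, 8.3 kcal/mol at M06-2X/6-311+G(d,p), 5.2 kcal/mol at PBE0-D3(BJ)/def2-SVP and 6.7 kcal/mol at ωB97M-V/def2-TZVP. Two shifts against the geometry's own level belong on the board as well. In electronic energy in the gas phase, the change from B3LYP-D3(BJ)/def2-SVP to M06-2X/6-311+G(d,p)//B3LYP-D3(BJ)/def2-SVP moves the barrier, counted from the reactant at its lowest located minimum, by 1.0 kcal/mol, which counts as about the same. Then, in electronic energy in the gas phase, the change from B3LYP-D3(BJ)/def2-SVP to PBE0-D3(BJ)/def2-SVP//B3LYP-D3(BJ)/def2-SVP lowers the barrier, counted from the reactant at its lowest located minimum, by 2.2 kcal/mol.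

Last we surround the molecule with a continuum, in four ways. Going from the gas phase to a conductor-like polarizable continuum model of acetonitrile at B3LYP-D3(BJ)/def2-SVP, in electronic energy, moves the barrier, counted from the reactant at its lowest located minimum, by 0.9 kcal/mol, which counts as about the same. Next, going from the gas phase to the SMD (solvation model based on density) continuum model of acetonitrile at B3LYP-D3(BJ)/def2-SVP, in electronic energy, moves the barrier, counted from the reactant at its lowest located minimum, by 0.8 kcal/mol, which counts as about the same. Then, going from the gas phase to a conductor-like polarizable continuum model of toluene at B3LYP-D3(BJ)/def2-SVP, in electronic energy, moves the barrier, counted from the reactant at its lowest located minimum, by 0.5 kcal/mol, which counts as about the same. Finally, going from the gas phase to the SMD (solvation model based on density) continuum model of toluene at B3LYP-D3(BJ)/def2-SVP, in electronic energy, moves the barrier, counted from the reactant at its lowest located minimum, by 0.3 kcal/mol, which counts as about the same.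

Where does the step lead? The path ends with a reaction energy in electronic energy between the minima at the two ends of the path at ωB97M-V/def2-TZVP//B3LYP-D3(BJ)/def2-SVP in the gas phase that comes to 2.6 kcal/mol. The step also has a reaction energy in electronic energy between the separate, relaxed molecules of the two sides at ωB97M-V/def2-TZVP//B3LYP-D3(BJ)/def2-SVP in the gas phase that comes to 2.6 kcal/mol. We also note a reaction energy in electronic energy between the minima at the two ends of the path at B3LYP-D3(BJ)/def2-SVP in the gas phase that comes to 2.2 kcal/mol. The blind forecast of 3.0 kcal/mol for the reaction energy in electronic energy between the separate, relaxed molecules of the two sides at ωB97M-V/def2-TZVP//B3LYP-D3(BJ)/def2-SVP in the gas phase was 0.4 kcal/mol too high, which counts as a hit.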